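Start at the reactant end of the path and trust only what is drawn: `C[C:7](C)=[S+:4][O-:3].CCCC[C:5]#[CH:1]>>CCCC[C:5]1=[CH:1][C:7](C)(C)[S:4][O:3]1`. On the left stands `C[C:7](C)=[S+:4][O-:3]`: C7 carries two methyl groups and a double bond to S4, S4 carries a formal positive charge, and O3 on S4 carries a formal negative charge. Beside it stands `[CH:1]#[C:5]CCCC`, with a triple bond between C5 and C1, a butyl chain on C5 and a hydrogen on C1. The step drawn here, read from left to right, is a 1,3-dipolar cycloaddition of a sulfine (a thiocarbonyl oxide) to an alkyne.

What has to happen can be read off the drawing. Two bonds form, C7-C1 and O3-C5. C7-S4 drops to a single bond. C1-C5 is a triple bond on the left of the arrow and a double bond on the right. The product as drawn holds a five-membered ring. Walking round it from C5, one meets C1, C7, S4 and O3, and O3 closes the ring back onto C5. C7 there has four single bonds: two to methyl groups, one to S4 and one to C1. C5 keeps the butyl chain and now bears O3, and the hydrogen stays on C1.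

A sceptic wants the terms fixed ahead of any number. The level is B3LYP-D3(BJ)/def2-SVP in the gas phase, the energies are given in electronic energy and a barrier is counted from the complex of the two partners, unless something else is named. By bond order is meant the Wiberg bond order in the IAO basis, by charge the IAO charge.

Begin with the atoms that must meet. How far apart are C7 and C1 on the way up, and how far O3 and C5? 26% into the stretch of the path in which the bonds change, the electronic energy at B3LYP-D3(BJ)/def2-SVP in the gas phase stands at 21.9 kcal/mol above the complex of the two partners; C7-C1 is 2.28 Å long (bond order 0.24), O3-C5 is 2.34 Å long (0.17).

Where on the path does the transition state itself lie? The transition state is reached at 35% of the stretch of the path in which the bonds change. And what do the bond orders of the two forming bonds say of that same saddle point, on their own measure? The two forming bonds have made 30% of their change in bond order at the transition state, on average: by that measure (under 40% early, over 60% late) it is early; where it lies on the way, in per cent of the stretch, is another measure. The path has a single stage.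

How high is that saddle point? The calculation gives a barrier of 23.1 kcal/mol at B3LYP-D3(BJ)/def2-SVP in the gas phase, in electronic energy, above the complex of the two partners. Beside it stands a barrier of 29.1 kcal/mol at ωB97M-V/def2-TZVP//B3LYP-D3(BJ)/def2-SVP in the gas phase, in electronic energy, above the complex of the two partners.

Now return to C7-C1 and O3-C5, the two bonds that the ring needs. What do their lengths and bond orders come to at the close of the stretch in which they change? 99% into the stretch of the path in which the bonds change, the electronic energy at B3LYP-D3(BJ)/def2-SVP in the gas phase stands at 33.1 kcal/mol below the complex of the two partners; C7-C1 is 1.57 Å long (bond order 0.97), O3-C5 is 1.45 Å long (0.98). At 99% of that stretch the path is not yet at its end: the energy there lies 17.2 kcal/mol above the minimum at the product end of the path. The step as a whole comes with a -50.3 kcal/mol reaction energy at B3LYP-D3(BJ)/def2-SVP in the gas phase, in electronic energy, between the minima at the two ends of the path. The def2-SVP basis is too small for the bonds of oxidised sulfur. With the geometries unchanged, a better level, ωB97M-V/def2-TZVP, gives this step a reaction energy of -42.7 kcal/mol.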